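Let us start with what sits on the atoms in this drawing: `C/[N:3]=[C:5](\c1cccnc1)[N-:1][N+:8]#[C:2]c1ccccc1>>C[n:3]1[c:5](-c2cccnc2)[n:1][n:8][c:2]1-c1ccccc1`. N3 carries the methyl group and is doubly bonded to C5. C5 carries the pyridine ring, and a single bond joins it to N1, the atom with the formal negative charge. N1 is bonded to N8, which holds the formal positive charge, and N8 is triply bonded to C2. C2 carries the phenyl group. We read a chain of five atoms, N3, C5, N1, N8 and C2, with the methyl-bearing nitrogen at one end and the phenyl-bearing carbon at the other. On the right the two ends are joined, and C2-N3 is the new bond. The product holds a five-membered ring, and both formal charges are gone.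

As drawn, from left to right, this step is a ring closure of an N-imidoyl nitrile imine to a 4H-1,2,4-triazole.

Two things are open for us. How high is the barrier to closing C2-N3, and how much does that number depend on the level at which we read it? And what reaction energy comes with it, level by level?

The saddle point and the minima on both sides are optimised at B3LYP-D3(BJ)/def2-SVP, and every other level is a single point on those structures. The level is B3LYP-D3(BJ)/def2-SVP in the gas phase, the energies are given in electronic energy and a barrier is counted from the reactant at its lowest located minimum, unless something else is named.

We take the shifts one at a time. What does the dispersion term do to the barrier? At B3LYP-D3(BJ)/def2-SVP, in electronic energy, the D3(BJ) dispersion term lowers the barrier, counted from the reactant at its lowest located minimum, by 1.5 kcal/mol. Next on the board stands another functional, and we ask the same question of it. From B3LYP-D3(BJ)/def2-SVP to PBE0-D3(BJ)/def2-SVP//B3LYP-D3(BJ)/def2-SVP the barrier, counted from the reactant at its lowest located minimum, moves by 0.2 kcal/mol: the two values count as about the same; both barriers are in electronic energy in the gas phase. The last entry changes functional and basis set at once. From B3LYP-D3(BJ)/def2-SVP to ωB97X-D/6-311+G(d,p)//B3LYP-D3(BJ)/def2-SVP the barrier, counted from the reactant at its lowest located minimum, moves by 0.0 kcal/mol: the two values count as about the same; both barriers are in electronic energy in the gas phase.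

With the shifts on the board, we write down the barriers themselves in that same order of levels. Level after level on the same structures (the saddle point and the minima on both sides, from B3LYP-D3(BJ)/def2-SVP), the barrier in electronic energy above the reactant at its lowest located minimum in the gas phase reads 4.4 kcal/mol at B3LYP-D3(BJ)/def2-SVP, 5.9 kcal/mol at B3LYP/def2-SVP, 4.6 kcal/mol at PBE0-D3(BJ)/def2-SVP and 4.4 kcal/mol at ωB97X-D/6-311+G(d,p).

Now the other end of the path, the ring as drawn on the right. Where does the product lie relative to the reactant? The two minima on the board carry a -56.3 kcal/mol reaction energy between the reactant and the product, each at its lowest located minimum, in electronic energy at B3LYP-D3(BJ)/def2-SVP in the gas phase. In the same order of levels, next comes a -53.4 kcal/mol reaction energy between the reactant and the product, each at its lowest located minimum, in electronic energy at B3LYP/def2-SVP//B3LYP-D3(BJ)/def2-SVP in the gas phase. Then we write a -61.8 kcal/mol reaction energy between the reactant and the product, each at its lowest located minimum, in electronic energy at PBE0-D3(BJ)/def2-SVP//B3LYP-D3(BJ)/def2-SVP in the gas phase. The board closes with a -62.8 kcal/mol reaction energy between the reactant and the product, each at its lowest located minimum, in electronic energy at ωB97X-D/6-311+G(d,p)//B3LYP-D3(BJ)/def2-SVP in the gas phase.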